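Which groups sit on the reacting atoms in `C=[C:7]1[O:1][C:6](=O)[C@:5]1(C)C(=O)N(C)C>>C=[C:7]=[O:1].CN(C)C(=O)[C:5](C)=[C:6]=O`? C5 carries a methyl group and a dimethylamide group, C6 carries a carbonyl oxygen, C7 carries a methylene end through a double bond, and O1 is the ring oxygen, bonded to C6 and C7. As drawn, from left to right, this step is a [2+2] cycloreversion of a 4-alkylidene beta-lactone to two ketenes.

What kind of molecule is the reactant? The reactant `C=[C:7]1[O:1][C:6](=O)[C@:5]1(C)C(=O)N(C)C` is a single four-membered ring: C7 is joined to O1, O1 to C6, C6 to C5, and C5 back to C7. The ring thus holds an ester link, with C6 as its carbonyl carbon and O1 as its ring oxygen, and O1 also stands on the alkene carbon C7. C5 is a quaternary carbon and a stereocentre: its four neighbours are C6, C7, the methyl carbon and the carbonyl carbon of the amide. The amide sits outside the ring, and neither its carbonyl group nor its nitrogen belongs to the reacting atoms.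

Which bonds change? Two ring bonds break, C5-C7 and C6-O1. These two stand opposite each other in the ring, so the ring comes apart into two fragments, one holding C7 and O1, the other holding C5 and C6.

What is new in each fragment? In `C=[C:7]=[O:1]`, O1-C7 rises to a double bond, and C7 bears that oxygen and its methylene end, each through a double bond. In `C[C:5](=[C:6]=O)C(=O)N(C)C`, C5-C6 rises to a double bond, so that C6 bears C5 and its carbonyl oxygen, each through a double bond, and C5 bears the methyl group and the dimethylamide group.

Both barriers are electronic energies in the gas phase, counted from the reactant at its lowest located minimum, on geometries from B3LYP-D3(BJ)/def2-SVP. The barrier of this step: 48.3 kcal/mol at B3LYP-D3(BJ)/def2-SVP; 50.5 kcal/mol at ωB97M-V/def2-TZVP; the move, +2.2 kcal/mol. In its class, 55 steps computed alike, the same change comes to +2.0 kcal/mol in the median and to between +0.8 kcal/mol and +3.6 kcal/mol in eight of ten: this step lies inside that span. Add the class's median to a barrier at B3LYP-D3(BJ)/def2-SVP: in eight of ten or more of these steps the sum lay within 1.6 kcal/mol of the barrier at ωB97M-V/def2-TZVP; on a next step of the class allow for as much. For this step too the sum came within the allowance: 50.3 kcal/mol, 0.2 kcal/mol from its barrier at ωB97M-V/def2-TZVP; taken as it is, the barrier at B3LYP-D3(BJ)/def2-SVP misses that at ωB97M-V/def2-TZVP by 2.2 kcal/mol; this step is one of the 55 steps counted.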